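`[H]/[C-:9]=C(\C)[N+:2]([C:3](=C)C)=[CH2:1]`

You have one bond to make, C3-C9, and one to break, N2-C3, and this is the reaction that asks for them: `[H]/[C-:9]=C(\C)[N+:2]([C:3](=C)C)=[CH2:1]>>C=[C:3](C)/[CH:9]=C(/C)[N:2]=[CH2:1]`. A carbon-carbon bond forms and a carbon-nitrogen bond breaks: this pattern the step shares with the other members of its class, steps that start from one molecule, all from a public data set, all recomputed alike. In the steps of one class the same bonds change and the same ones share an atom; the members have at most 10 non-hydrogen atoms.

What are you looking at on the left? It is one molecule that carries two formal charges, a plus on N2 and a minus on C9. Start at N2, which holds three carbons. C1, a methylene end, stands on it by a double bond. C3 stands on it by a single bond, and so does a vinyl carbon that has no label. That vinyl carbon bears a methyl group and a double bond to C9. And what does C9 bear beyond that? One hydrogen and the minus charge, and nothing else. Now look at C3: it is the inner carbon of an isopropenyl group, with a methyl group and a double bond to a methylene end. How are the two reacting carbons connected in the reactant? Through N2 and the vinyl carbon.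

What is new on the right? The N2-C3 bond is lost and the C3-C9 bond is new, so the isopropenyl group stands on C9, which bears that group and its hydrogen. N2 now bears C1 and the vinyl carbon, and you will find no formal charge anywhere in the molecule.

On geometries from B3LYP-D3(BJ)/def2-SVP throughout: electronic energies in the gas phase, with barriers from the minimum at the reactant end of the path. This step's barrier is 12.3 kcal/mol at M06-2X/def2-TZVP and 12.6 kcal/mol at ωB97M-V/def2-TZVP: it moves by +0.3 kcal/mol. Eight of ten of the 155 steps of its class computed alike show a move between -1.3 kcal/mol and +1.2 kcal/mol, with a median of -0.4 kcal/mol: this step lies inside that span. In the median the class hardly moves, by -0.4 kcal/mol: what matters is the allowance; the barrier at ωB97M-V/def2-TZVP of a next step computed alike is estimated by its barrier at M06-2X/def2-TZVP with the class's median added, give or take 1.6 kcal/mol: of the steps counted, eight of ten or more bear that out. Taken as it is, this step's barrier at M06-2X/def2-TZVP misses the one at ωB97M-V/def2-TZVP by 0.3 kcal/mol; with the median added it reads 11.9 kcal/mol and misses by 0.7 kcal/mol: within the allowance; on this step the median added makes the miss larger, not smaller. This step is one of the 155 steps counted.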